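In `CO[B:3](OC)[CH2:5][C:2](C(F)F)=[O:8]>>CO[B:3](OC)[O:8][C:2](C(F)F)=[CH2:5]`, B3-O8 forms and B3-C5 breaks. The step drawn here, read from left to right, is a 1,3-shift of boron from carbon to oxygen in an alpha-boryl ketone.

What is the reactant? It is a ketone. The carbonyl carbon C2 holds the oxygen O8 by a double bond and has two further neighbours: a difluoromethyl group and the methylene carbon C5. That difluoromethyl group is a single carbon bearing two fluorines and one hydrogen. C5 bears two hydrogens and is joined to the boron B3. Besides C5, B3 carries two methoxy groups, each through its oxygen, which gives boron three neighbours, all by single bonds. As drawn, O8 has no bond to B3.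

Which atoms react? There are four, and they lie in an open chain: B3 is bonded to C5, C5 to C2, and C2 to O8. Boron and the carbonyl oxygen stand at the two ends of this chain, with the two carbons between them. The two methoxy groups on B3 and the difluoromethyl group on C2 stay in place, and none of their bonds changes as drawn.

What is new in the product? B3-O8 is the new bond, and B3-C5 is lost. C5-C2 rises to a double bond, and C2-O8 drops to a single bond. B3 now bears three oxygens, and C5 is a methylene end with two hydrogens.

Do the two structures differ in composition or charge? Both hold the same atoms, so they are isomers, and neither carries a formal charge.

On geometries from B3LYP-D3(BJ)/def2-SVP throughout: electronic energies in the gas phase, with barriers from the reactant at its lowest located minimum. At M06-2X/def2-TZVP this step's barrier is 29.6 kcal/mol, at ωB97M-V/def2-TZVP 30.1 kcal/mol: a move by +0.5 kcal/mol. The class's own record, 64 steps computed alike: a median move of +0.5 kcal/mol, eight of ten from +0.1 kcal/mol to +1.0 kcal/mol: this step lies inside that span. Between M06-2X/def2-TZVP and ωB97M-V/def2-TZVP the class's median move is small, +0.5 kcal/mol: on a next step of this class computed alike it is the allowance that counts: 0.5 kcal/mol around the barrier at M06-2X/def2-TZVP with the median added, as in eight of ten or more of these steps. For this step too the sum came within the allowance: 30.1 kcal/mol, 0.0 kcal/mol from its barrier at ωB97M-V/def2-TZVP; taken as it is, the barrier at M06-2X/def2-TZVP misses that at ωB97M-V/def2-TZVP by 0.5 kcal/mol; this step is itself among the 64 steps counted.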